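Question: what does the step `C=C=[C:4]=[N:2][C:8](=C)[CH3:9]>>C=C=[C:4]([N:2]=[C:8]=C)[CH3:9]` do to its bonds, and how high is its barrier?

Answer: In the reactant the methyl group C9 sits on C8, which also carries a methylene end through a double bond and is joined to N2 by a single bond. N2 is joined by a double bond to C4, and C4 stands in a chain of cumulated double bonds that ends in a second methylene end. In the product the methyl group C9 sits on C4, while C8 is joined to N2 by a double bond and to its methylene end by another double bond. The group thus moves from C8 across N2 to C4. C9-C4 forms and C9-C8 breaks; C8-N2 rises to a double bond and N2-C4 drops to a single bond. The reacting atoms C9, C4, N2 and C8 form a ring of four atoms at the transition state.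

From these structures the forecaster reasoned that a methyl group would make poor use of its back lobe. It expected weak bonding of C9 to both partners at once in the bridging geometry. The forecaster judged the product to be lower in energy than the reactant. It expected that energy gain to pull the barrier down somewhat, short of the very top for such shifts. From the same comparison it expected an early transition state, with the breaking of C9-C8 leading the forming of C9-C4. The path should run in one stage through a single saddle.

Barriers are counted from the minimum at the reactant end of the path; unless something else is named they are given in electronic energy, in the gas phase, at B3LYP-D3(BJ)/def2-SVP. Bond orders are Wiberg bond orders in the IAO basis and charges are IAO charges. The atoms to watch are C9 and its two partners, C4 and C8: at 4% of the stretch of the path in which the bonds change the electronic energy at B3LYP-D3(BJ)/def2-SVP in the gas phase is 48.8 kcal/mol above the minimum at the reactant end of the path, with C9-C4 at 2.42 Å (bond order 0.02), C9-C8 at 1.83 Å (0.92).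

Where does the transition state lie? The transition state lies at 47% of the stretch of the path in which the bonds change. For the saddle the calculation finds a barrier of 96.7 kcal/mol in electronic energy above the minimum at the reactant end of the path at ωB97M-V/def2-TZVP//B3LYP-D3(BJ)/def2-SVP in the gas phase. On the path's own profile the saddle stands at a barrier of 95.1 kcal/mol in electronic energy above the minimum at the reactant end of the path at B3LYP-D3(BJ)/def2-SVP in the gas phase. The blind forecast of 42.0 kcal/mol for the barrier in electronic energy above the minimum at the reactant end of the path at B3LYP-D3(BJ)/def2-SVP in the gas phase was 53.1 kcal/mol too low. On the position of the saddle, the blind forecast that the transition state would be early does not hold: judged by how far the bond changes have come at the transition state, 51% on average (under 40% early, over 60% late), the transition state is central; the per cent of the stretch says where it lies on the way, which is another measure.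

Do C9-C8 and C9-C4 change together or one after the other? The blind forecast that C9-C8 would change before C9-C4 along the path has the numbers leaning in its favour: they put C9-C8 ahead, though not by enough on every measure for a firm call. C9-C8 is half changed at 42% of the stretch of the path in which the bonds change; C9-C4 is half changed at 53% of that stretch. The blind forecast that the path would run in one stage holds: the path has a single stage.

Now C9-C4 and C9-C8 once more: at 97% of the stretch of the path in which the bonds change the electronic energy at B3LYP-D3(BJ)/def2-SVP in the gas phase is 45.1 kcal/mol above the minimum at the reactant end of the path, with C9-C4 at 1.82 Å (bond order 0.91), C9-C8 at 2.43 Å (0.01). At 97% of that stretch the path is not yet at its end: the energy there lies 42.9 kcal/mol above the minimum at the product end of the path. The calculation gives a reaction energy of 2.2 kcal/mol in electronic energy between the minima at the two ends of the path at B3LYP-D3(BJ)/def2-SVP in the gas phase.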